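In `CC(C)(C)[C:2]1=[CH:3][C@@H:6]2[CH:11]=[CH:10][C@H:5]1[C:8](=O)[O:4]2>>O=[C:8]=[O:4].CC(C)(C)[c:2]1[cH:5][cH:10][cH:11][cH:6][cH:3]1`, the left-hand side shows what stands at the bonds that change. C5 carries the carbonyl carbon C8 and stands next to C2, which bears the tert-butyl group. C6 carries the ring oxygen O4 and stands next to C3 and C11. C8 and O4 make up the bridge across a six-membered carbocycle, and that carbocycle holds the double bonds C2-C3 and C10-C11. As drawn, C5-C8 and C6-O4 break, the bridge leaves as carbon dioxide, and the carbocycle becomes the benzene ring of tert-butylbenzene. The step drawn here, read from left to right, is a retro-Diels-Alder loss of carbon dioxide from the bicyclic adduct of a 2-pyrone and an alkyne.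

From the structures, one would expect the benzene ring to be partly present at the saddle point already, and that should keep the barrier down. The forecaster expected both breaking bonds to be weakened by the stability of the departing fragment. The forecaster reasoned that the benzene ring and the very stable carbon dioxide would make the reaction strongly downhill.

Unless something else is named, an energy here is an electronic energy at ωB97M-V/def2-TZVP on geometries from B3LYP-D3(BJ)/def2-SVP in the gas phase, and a barrier is counted from the reactant at its lowest located minimum. The calculation gives an 18.8 kcal/mol barrier in electronic energy above the reactant at its lowest located minimum at ωB97M-V/def2-TZVP//B3LYP-D3(BJ)/def2-SVP in the gas phase. The blind forecast of 28.0 kcal/mol for the barrier in electronic energy above the reactant at its lowest located minimum at ωB97M-V/def2-TZVP//B3LYP-D3(BJ)/def2-SVP in the gas phase lies 9.2 kcal/mol over the calculated value.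

Next comes the starting point of the count. A second zero is available on the path itself, which shows an 18.8 kcal/mol barrier in electronic energy above the minimum at the reactant end of the path at ωB97M-V/def2-TZVP//B3LYP-D3(BJ)/def2-SVP in the gas phase.

Now the level of theory. Keeping the structures of the saddle point and of the minima on both sides as B3LYP-D3(BJ)/def2-SVP gave them, the barrier in electronic energy above the reactant at its lowest located minimum in the gas phase is 13.8 kcal/mol at B3LYP-D3(BJ)/def2-SVP, 12.3 kcal/mol at B3LYP-D3(BJ)/def2-TZVP, 20.1 kcal/mol at M06-2X/6-31G(d), 17.6 kcal/mol at PBE0-D3(BJ)/def2-SVP and 18.8 kcal/mol at ωB97M-V/def2-TZVP. Against the geometry's own level, the first shift concerns the basis set alone: going from B3LYP-D3(BJ)/def2-SVP to B3LYP-D3(BJ)/def2-TZVP//B3LYP-D3(BJ)/def2-SVP, in electronic energy in the gas phase, lowers the barrier, counted from the reactant at its lowest located minimum, by 1.5 kcal/mol. The second concerns the functional alone: going from B3LYP-D3(BJ)/def2-SVP to PBE0-D3(BJ)/def2-SVP//B3LYP-D3(BJ)/def2-SVP, in electronic energy in the gas phase, raises the barrier, counted from the reactant at its lowest located minimum, by 3.8 kcal/mol. The third changes both functional and basis set: going from B3LYP-D3(BJ)/def2-SVP to M06-2X/6-31G(d)//B3LYP-D3(BJ)/def2-SVP, in electronic energy in the gas phase, raises the barrier, counted from the reactant at its lowest located minimum, by 6.3 kcal/mol.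

The step ends in carbon dioxide and tert-butylbenzene. The path has a reaction energy in electronic energy between the minima at the two ends of the path at ωB97M-V/def2-TZVP//B3LYP-D3(BJ)/def2-SVP in the gas phase that comes to -44.4 kcal/mol. The step has a reaction energy in electronic energy between the separate, relaxed molecules of the two sides at ωB97M-V/def2-TZVP//B3LYP-D3(BJ)/def2-SVP in the gas phase that comes to -40.7 kcal/mol. The path also has a reaction energy in electronic energy between the minima at the two ends of the path at B3LYP-D3(BJ)/def2-SVP in the gas phase that comes to -50.0 kcal/mol. The blind forecast of -56.0 kcal/mol for the reaction energy in electronic energy between the separate, relaxed molecules of the two sides at ωB97M-V/def2-TZVP//B3LYP-D3(BJ)/def2-SVP in the gas phase lies 15.3 kcal/mol under the calculated value.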